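`CC1C[C:8](=O)[CH:4](C)[CH2:6][C:9]1=O`

This case concerns a saturated six-membered ring that carries two ketone carbonyl groups and two methyl groups. C4 is a ring carbon that bears one of the methyl groups and stands next to the carbonyl carbon C8. C6 is a methylene carbon that stands next to the carbonyl carbon C9. The second methyl group sits on the ring carbon on the far side of C9, and no bond to it changes. The reaction as drawn is `CC1C[C:8](=O)[CH:4](C)[CH2:6][C:9]1=O>>C[CH:4]=[CH2:6].CC1C[C:8](=O)[C:9]1=O`. Read from the labels, C4-C8 and C6-C9 break while C9-C8 forms. C4-C6 rises to a double bond in the alkene `C=CC`. The other fragment, `CC1CC(=O)C1=O`, is a four-membered ring whose two carbonyl groups are adjacent.

What should such a change cost? The forecaster reasoned that two strong carbon-carbon sigma bonds would have to be broken and a four-membered ring with adjacent carbonyl groups paid for. It concluded that the step would be strongly uphill. The forecaster judged that the change would resemble a forbidden thermal cycloreversion of a saturated ring, with no conjugated system to carry the electrons. A barrier of matching height would be expected. The forecaster expected a late transition state that would look a great deal like the products.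

The forecaster argued that the two breaking bonds would differ. It reasoned that the methyl group on C4 would stabilise a developing radical or partial positive character better than the unsubstituted C6 could. It inferred that C4-C8 would lengthen first and that C6-C9 would let go only then. The forecaster pictured a path in two stages through a single transition state. The first stage should be dominated by C4-C8 cleavage, and the second should have C6-C9 breaking almost together with C9-C8 forming.

The path itself can now be followed from the reactant end. What follows is electronic energy at B3LYP-D3(BJ)/def2-SVP in the gas phase wherever nothing else is named, with each barrier counted from the minimum at the reactant end of the path. Also, the bond orders are of Wiberg's kind, in the IAO basis. Three contacts are the ones to read at each point: C9-C8, C4-C8 and C6-C9. At 25% of the stretch of the path in which the bonds change the electronic energy at B3LYP-D3(BJ)/def2-SVP in the gas phase is 51.9 kcal/mol above the minimum at the reactant end of the path, with C9-C8 at 2.18 Å (bond order 0.10), C4-C8 at 2.06 Å (0.65), C6-C9 at 1.52 Å (0.95).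

The next thing to locate is the saddle point, and the same three contacts are read there. The transition state comes at 59% of the stretch of the path in which the bonds change. At 59% of the stretch of the path in which the bonds change the electronic energy at B3LYP-D3(BJ)/def2-SVP in the gas phase is 90.0 kcal/mol above the minimum at the reactant end of the path, with C9-C8 at 1.76 Å (bond order 0.60), C4-C8 at 2.30 Å (0.17), C6-C9 at 1.75 Å (0.63). In the calculation, this saddle point carries a 90.0 kcal/mol barrier in electronic energy above the minimum at the reactant end of the path at B3LYP-D3(BJ)/def2-SVP in the gas phase. Beside it stands a 92.2 kcal/mol barrier in electronic energy above the minimum at the reactant end of the path at ωB97M-V/def2-TZVP//B3LYP-D3(BJ)/def2-SVP in the gas phase. The blind forecast of 90.0 kcal/mol for the barrier in electronic energy above the minimum at the reactant end of the path at B3LYP-D3(BJ)/def2-SVP in the gas phase was exactly right, which counts as a hit.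

Do the bonds change together or one after the other? The two ring bonds come up here: C4-C8 reaches half of its change at 40% of the stretch of the path in which the bonds change, and C6-C9 reaches half of its change at 66% of that stretch. For the new bond, C9-C8 reaches half of its change at 51% of that stretch. The blind forecast that C4-C8 would change before C6-C9 along the path holds: along the path C4-C8 changes before C6-C9. Concerning the shape of the path, the forecast that the path would run in two stages does not hold: along the path the bonds change in one stage.

The three contacts can also be set side by side at the summit of the path: at the transition state, C9-C8 is further along than C6-C9, and C4-C8 is further along than C6-C9 at the transition state. As for the position of the saddle point, the blind forecast that the transition state would be late holds: judged by how far the bond changes have come, the transition state is late.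

Beyond the saddle point, the same three contacts are read once more. At 99% of the stretch of the path in which the bonds change the electronic energy at B3LYP-D3(BJ)/def2-SVP in the gas phase is 64.8 kcal/mol above the minimum at the reactant end of the path, with C9-C8 at 1.56 Å (bond order 0.86), C4-C8 at 2.55 Å (0.04), C6-C9 at 2.32 Å (0.12). The point at 99% of that stretch is not the path's end: its energy stands 17.7 kcal/mol above the minimum at the product end of the path. The calculation gives a 47.1 kcal/mol reaction energy in electronic energy between the minima at the two ends of the path at B3LYP-D3(BJ)/def2-SVP in the gas phase.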